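What becomes of the two molecules in `C[C:1](C)=[C:6]=O.CO[C:5]#[C:2]C>>CO[C:5]1=[C:2](C)[C:1](C)(C)[C:6]1=O`?

Begin with what stands on the reacting atoms as drawn. In the left-hand ketene, C1 carries two methyl groups and a double bond to C6, and C6 carries a double bond to an oxygen atom. In the alkyne, a triple bond joins C5 and C2; C5 carries a methoxy group through its oxygen, and C2 carries one methyl group.

The step drawn here, read from left to right, is a [2+2] cycloaddition of a ketene with an alkyne to a cyclobutenone.

The right-hand side is one molecule, and its four-membered ring is made of C1, C2, C5 and C6. Two bonds form. C1-C2 is new and joins the dimethyl carbon of the ketene to the methyl-bearing carbon of the alkyne. C6-C5 is new as well and joins the carbonyl carbon of the ketene to the methoxy-bearing carbon of the alkyne. C1-C6 drops to a single bond. C5-C2, triple on the left, is drawn as a double bond in the ring, between the methoxy-bearing and the methyl-bearing carbon. C1 has four carbon neighbours in the product: its two methyl groups, C2 and C6. C6 stands in the ring as a carbonyl carbon, bonded to C1 and C5.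

The two levels differ in how the energy is computed, not in the structures: the geometries are those of B3LYP-D3(BJ)/def2-SVP; reaction energies are differences between the separate, relaxed molecules of the two sides; all energies are electronic energies in the gas phase. This step's reaction energy is -49.7 kcal/mol at B3LYP/def2-SVP and -56.7 kcal/mol at B3LYP-D3(BJ)/def2-SVP; the shift is -7.0 kcal/mol. Among the 76 steps counted for this class, the same change of level shifts the reaction energy by -5.5 kcal/mol in the median, by -7.5 kcal/mol to -4.1 kcal/mol in eight of ten; this step, one of those counted, lies inside that span. On a further step of the class, take 5.5 kcal/mol off the value at B3LYP/def2-SVP, and the result estimates that step's reaction energy at B3LYP-D3(BJ)/def2-SVP; 2.0 kcal/mol is the margin, that span's farthest reach from its median; it is the shift's spread that the margin measures: how near either level comes to the true value is another matter. On this step: -49.7 kcal/mol less 5.5 kcal/mol gives -55.2 kcal/mol, where B3LYP-D3(BJ)/def2-SVP gives -56.7 kcal/mol; the difference, 1.5 kcal/mol, is inside the margin.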